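`CC1(O)C[C:8](C)(N)[C:1]1(O)[OH:6]`

Four atoms carry the whole change at the saddle point: C8, C1, O6 and H6 close into a ring of four reacting atoms. The starting molecule is `CC1(O)C[C:8](C)(N)[C:1]1(O)[OH:6]`. In it C1 bears two hydroxyl groups and is bonded to C8, which bears a methyl group and an amino group. O6 belongs to one of the hydroxyl groups on C1, and H6 is its hydrogen.

What has to happen on the way to `CC(O)(C[CH:8](C)N)[C:1](O)=[O:6]`? C8-C1 breaks, and with it the carbon ring of the starting molecule opens into a chain. O6-H6 breaks, and C8-H6 forms, so the hydrogen passes from oxygen to the carbon that has been released. C1-O6 rises to a double bond, and C1, still holding its other hydroxyl group, becomes the carbon of a carboxylic acid group.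

How are the energies of this step counted, and where do the geometries come from? The saddle point and the minima on both sides of it were optimised at B3LYP-D3(BJ)/def2-SVP, and every other level named below is a single point on those structures. As for the convention, barriers are counted from the minimum at the reactant end of the path; unless something else is named they are given in electronic energy, in the gas phase, at B3LYP-D3(BJ)/def2-SVP.

How high is the climb at the level of the geometries? For the hydrogen shift with ring opening the calculation finds a 59.5 kcal/mol barrier in electronic energy above the minimum at the reactant end of the path at B3LYP-D3(BJ)/def2-SVP in the gas phase. The step ends with a reaction energy of -26.1 kcal/mol in electronic energy between the minima at the two ends of the path at B3LYP-D3(BJ)/def2-SVP in the gas phase.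

What does the dispersion term contribute to this number? Leaving it out yields a 59.5 kcal/mol barrier in electronic energy above the minimum at the reactant end of the path at B3LYP/def2-SVP//B3LYP-D3(BJ)/def2-SVP in the gas phase. Here at B3LYP-D3(BJ)/def2-SVP, in electronic energy, the D3(BJ) dispersion term moves the barrier, counted from the minimum at the reactant end of the path, by 0.0 kcal/mol, which counts as about the same. For the energy between the two ends, the same treatment has a reaction energy of -27.6 kcal/mol in electronic energy between the minima at the two ends of the path at B3LYP/def2-SVP//B3LYP-D3(BJ)/def2-SVP in the gas phase.

What comes out at the next level by name? The single points there show a 63.6 kcal/mol barrier in electronic energy above the minimum at the reactant end of the path at M06-2X/def2-TZVP//B3LYP-D3(BJ)/def2-SVP in the gas phase. Against the level of the geometries, going from B3LYP-D3(BJ)/def2-SVP to M06-2X/def2-TZVP//B3LYP-D3(BJ)/def2-SVP, in electronic energy in the gas phase, raises the barrier, counted from the minimum at the reactant end of the path, by 4.1 kcal/mol. The acid is reached with a reaction energy of -22.7 kcal/mol in electronic energy between the minima at the two ends of the path at M06-2X/def2-TZVP//B3LYP-D3(BJ)/def2-SVP in the gas phase.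

And at the remaining level? The computed value is a 63.1 kcal/mol barrier in electronic energy above the minimum at the reactant end of the path at ωB97M-V/def2-TZVP//B3LYP-D3(BJ)/def2-SVP in the gas phase. The ends of the path are separated by a reaction energy of -23.1 kcal/mol in electronic energy between the minima at the two ends of the path at ωB97M-V/def2-TZVP//B3LYP-D3(BJ)/def2-SVP in the gas phase. For the barrier, going from B3LYP-D3(BJ)/def2-SVP to ωB97M-V/def2-TZVP//B3LYP-D3(BJ)/def2-SVP, in electronic energy in the gas phase, raises the barrier, counted from the minimum at the reactant end of the path, by 3.6 kcal/mol.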